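Let us start with what the drawing tells us. The diene `Cl/[CH:9]=[CH:6]\[CH:3]=[CH2:4]` carries a chlorine on C9, one end of its four-carbon chain; the other end, C4, is a plain methylene. The partner `NC(=O)[CH:2]=[CH2:5]` has a primary amide group on C2, while C5 is an unsubstituted methylene end. In the product `NC(=O)[C@@H:2]1[CH2:4][CH:3]=[CH:6][C@@H:9](Cl)[CH2:5]1` we find a six-membered carbocycle with the amide group on C2 and the chlorine on C9, both now stereocentres.

Which bonds have to change to get there? C4-C2 forms and C9-C5 forms. Inside the diene, C4-C3 drops to a single bond and C6-C9 drops to a single bond, while C3-C6 rises to a double bond. In the amide partner, C2-C5 drops to a single bond. At the saddle point the reacting atoms form a ring of six atoms, with the diene s-cis and the approach endo.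

Now we need an energy, and with it a convention. For everything that comes next, barriers are counted from the separated molecules; unless something else is named they are given in electronic energy, in the gas phase, at B3LYP-D3(BJ)/def2-SVP. That is also the level at which the saddle point and the minima on both sides were optimised; the other levels are single points on those structures.

What we want to know is this. How high is the barrier of this one step? And how does the number differ when we keep the structures and go to another level?

We take the shifts one level after another, beginning with a change of basis set only. There, in electronic energy in the gas phase, the change from B3LYP-D3(BJ)/def2-SVP to B3LYP-D3(BJ)/6-31G(d)//B3LYP-D3(BJ)/def2-SVP moves the barrier, counted from the separated molecules, by 0.4 kcal/mol, which counts as about the same. Next we turn to a different functional with its own basis set, where in electronic energy in the gas phase, the change from B3LYP-D3(BJ)/def2-SVP to M06-2X/6-311+G(d,p)//B3LYP-D3(BJ)/def2-SVP raises the barrier, counted from the separated molecules, by 4.0 kcal/mol. For the remaining level of our set, in electronic energy in the gas phase, the change from B3LYP-D3(BJ)/def2-SVP to ωB97X-D/def2-TZVP//B3LYP-D3(BJ)/def2-SVP raises the barrier, counted from the separated molecules, by 8.8 kcal/mol.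

With the shifts on the whiteboard, we write the barriers themselves beside them, in the same order of levels: keeping the structures of the saddle point and of the minima on both sides as B3LYP-D3(BJ)/def2-SVP gave them, the barrier in electronic energy above the separated molecules in the gas phase is 15.8 kcal/mol at B3LYP-D3(BJ)/def2-SVP, 16.2 kcal/mol at B3LYP-D3(BJ)/6-31G(d), 19.8 kcal/mol at M06-2X/6-311+G(d,p) and 24.7 kcal/mol at ωB97X-D/def2-TZVP.

The reaction energy gets its own corner of the board. What does ring closure return at the level of the geometry? The calculation finds a -48.0 kcal/mol reaction energy in electronic energy between the separate, relaxed molecules of the two sides at B3LYP-D3(BJ)/def2-SVP in the gas phase. With the other basis set we have a -48.7 kcal/mol reaction energy in electronic energy between the separate, relaxed molecules of the two sides at B3LYP-D3(BJ)/6-31G(d)//B3LYP-D3(BJ)/def2-SVP in the gas phase. Then comes a -49.9 kcal/mol reaction energy in electronic energy between the separate, relaxed molecules of the two sides at M06-2X/6-311+G(d,p)//B3LYP-D3(BJ)/def2-SVP in the gas phase. The final entry is a -48.2 kcal/mol reaction energy in electronic energy between the separate, relaxed molecules of the two sides at ωB97X-D/def2-TZVP//B3LYP-D3(BJ)/def2-SVP in the gas phase.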